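Here is molecule A, `OC[C@H]1O[C@@H](n2c3ncnc([CH3:7])[c:6]3[c:5](-[c:4]3[c:3](F)ccc[cH:8]3)[cH:2]2)[C@H](O)[C@@H]1O`. Start at the hydroxymethyl tail of the sugar, walk round the sugar ring past its hydroxyl groups and its ring oxygen, and step off at the carbon that holds the ring nitrogen of the base. That nitrogen belongs to a pyrrole fused to a pyrimidine, and the pyrimidine carries a methyl group on the carbon beside C6. Go along the pyrrole from the nitrogen through C2 to C5, and there the bond C5-C4 leads out to a phenyl ring carrying fluorine.

Now molecule B, `CCC(=O)N[C@H]1CC[CH2:13][c:16]2c1cn[cH:15][c:9]2-[c:11]1[cH:10]c(F)c(F)c[c:14]1F`. Start at the ethyl end of the propanoyl group, cross the amide nitrogen, and land on the stereocentre of a ring fused to a pyridine. That ring runs through its methylene groups to C16. From C16 step to C9, the neighbouring pyridine carbon, where the bond C9-C11 leads out to a phenyl ring carrying fluorines. Behind the structures and energies stands OrbMol v2 (a neural network potential).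

The moving bonds are alike in outline: each joins a fused ring system to a fluorinated phenyl ring, with a ring atom on either flank at both ends. Each shows a rotation about the bond between two aromatic rings, through the plane. At the moving bond they part ways: the fused side offers a pyrrole carbon in A and a pyridine carbon in B, and the group reaching toward the phenyl ring is a methyl in A and a ring methylene in B. The molecules differ in more than the groups beside the axis. The sugar of A and the amide of B sit at the far ends of their drawings, and the phenyl ring of B holds further fluorines past C10.

Take A first and read the flanks of C5-C4. Next to the axis of molecule A, C3 bears a fluorine, C8 bears a hydrogen, C6 belongs to a fused ring and C2 bears a hydrogen. As the rings come into line, each flank slides past a partner, and the drawing tells us which. In the flat form of molecule A C6 lines up with C8, and C2 with C3. Now follow the angle along the path. The twist of one ring against the other of molecule A is about 50° at the outset, 0° at the top and about 50° at the finish. The methyl beside C6 carries the atoms to watch on that flank. Where C6 of molecule A passes C8, the nearest approach is H7···H8 at 1.93 Å. Barriers count from the starting form, as gas-phase electronic energy. The climb meets a barrier of 7.5 kcal/mol for molecule A. One starting conformer of each molecule was followed. The end of molecule A lies at 0.1 kcal/mol against the start, which counts as level.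

Turn then to C9-C11 and do the same reading. Next to the axis of molecule B, C14 bears a fluorine, C10 bears a hydrogen, C16 belongs to a fused ring and C15 bears a hydrogen. Again each flank finds a partner as the rings pass. At the top C16 of molecule B faces C10 and C15 faces C14. The angle is worth following here too. The angle between the two ring planes of molecule B reads 5° at the top, against about 65° at the outset and about 70° at the finish. On the C16 side the atoms to watch sit on the ring methylene. Where C16 of molecule B passes C10, the nearest approach is H13···H10 at 1.84 Å. The path here climbs to a saddle point 14.0 kcal/mol above the start for molecule B. The end of molecule B lies 1.1 kcal/mol above the start. Each molecule has one computed transition state here, and more may exist. Each figure here belongs to the pairing of flanks set out above. The potential approximates ωB97M-V with def2-TZVPD. Set side by side, the turns read like this. Molecule A passes over a barrier 6.5 kcal/mol lower than that of molecule B.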